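`C[Si:8](C)(C)[N:7]1CC[C:2]1=[O:6]>>C[Si:8](C)(C)[O:6][C:2]1=[N:7]CC1`

`C[Si:8](C)(C)[N:7]1C[C@H](C=O)[C:2]1=[O:6]>>C[Si:8](C)(C)[O:6][C:2]1=[N:7]C[C@@H]1C=O`

The two reactions shown share their class: either one, taken from left to right as drawn, is a 1,3-shift of a silyl group from nitrogen to oxygen.

The hydrogen member and the formyl member share one frame: a four-membered ring of one nitrogen and three carbons, with a trimethylsilyl group attached to the ring. On the left-hand side of each reaction, that group is bonded through its silicon, Si8, to the ring nitrogen N7. The ring carbon C2 is bonded to N7 and carries the carbonyl oxygen O6 outside the ring. On the right-hand side of each reaction, the silicon is bonded to O6, and O6 links it to C2. N7 now carries no silyl group.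

Between the two sides, Si8-O6 is the new bond and Si8-N7 is lost. In the drawings, N7-C2 rises to a double bond inside the ring, and C2-O6 drops to a single bond.

The two members differ at one place: the ring carbon bonded directly to C2, which has no bond to N7. In the hydrogen member this carbon carries two hydrogens. In the formyl member a formyl group replaces one of them, on the left-hand side and on the right-hand side alike. The changed group therefore sits next to C2, one of the atoms whose bonds change, and on neither side does it sit on such an atom.

Lower means further towards the negative; at 1.0 kcal/mol or less apart, two reaction energies are too close to call; the four reaction energies are electronic energies, computed at B3LYP-D3(BJ)/def2-SVP; the same structures, those optimised in the gas phase, are used in both media; one definition serves both members: right-hand side less left-hand side, taken between the reactant and the product, each at its lowest located minimum.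

For the reaction energy in the gas phase the calculation returns 12.4 kcal/mol for the hydrogen member and 13.8 kcal/mol for the formyl member; the difference comes to 1.4 kcal/mol, and the lower value belongs to the hydrogen member.

Taken in a conductor-like polarizable continuum model of acetonitrile, the reaction energy is 13.7 kcal/mol in the hydrogen member's case and 14.6 kcal/mol in the formyl member's, 0.9 kcal/mol from each other: no lower member is named.

The difference, the formyl member's reaction energy less the hydrogen member's, is what a formal exchange would cost or give: the formyl member's reaction forwards together with the hydrogen member's backwards.

On going from the gas phase to the conductor-like model of acetonitrile the reaction energy of the hydrogen member shifts by +1.3 kcal/mol, the one of the formyl member by +0.8 kcal/mol; with its sign, the difference is +1.4 kcal/mol before and +0.9 kcal/mol after the change, 0.5 kcal/mol apart.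

For this class the count runs over 216 pairs, which draw on 160 reactions: signs aside, the median is 2.0 kcal/mol for a reaction energy's shift and 0.4 kcal/mol for a difference's change, and 0.6 kcal/mol bounds the change in eight pairs out of ten; 95 pairs can be ranked in the gas phase, and in the conductor-like model of acetonitrile the ranking is unchanged in 68, reversed in none and lost, as too close, in 27; this pair was itself counted.

For a pair of the class that was not counted, take the difference as it stands in the gas phase and use that value in the conductor-like model of acetonitrile: eight pairs out of ten stay within 0.6 kcal/mol; of the 95 ranked pairs the ranking survives in 68; for a single reaction energy the median shift is 2.0 kcal/mol, two times the difference's 0.4 kcal/mol or more; agreement between the two settings is counted; the accuracy of the continuum model is a separate matter.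

In this pair the difference changes by 0.5 kcal/mol, within the rule's 0.6 kcal/mol; in the gas phase the lower reaction energy belongs to the hydrogen member; in the conductor-like model of acetonitrile the call is too close.

How often such an estimate holds was counted on some computed cases of the class; for further cases it may hold less often.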